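`CCC(=O)[C:8]1=[CH:7][O:2][C:9]1(C)C`

How high is the barrier to opening this four-membered ring, and what becomes of it when the propanoyl group on C8 gives way to a propyl group? Let us put the reaction on the board: `CCC(=O)[C:8]1=[CH:7][O:2][C:9]1(C)C>>CCC(=O)[C:8]([CH:7]=[O:2])=[C:9](C)C`. The ring has four members. O2 is bonded to C7 and to C9, C7 carries a double bond to C8, and C9 carries two methyl groups. One bond breaks as drawn, O2-C9. O2-C7 rises to a double bond, C8-C9 rises to a double bond, and C7-C8 drops to a single bond.

The partner on the other side of the board is `CCC[C:8]1=[CH:7][O:2][C:9]1(C)C`, the same ring with a propyl group on C8. The atom attached to C8 is a carbonyl carbon in the propanoyl member and a methylene carbon in the propyl member, and everything else is identical. The varied group stands next to the bond that breaks: C8 is bonded to C9, one end of O2-C9. What does this one change do to the barrier? What happens to the breaking bond at each saddle point? Where does each member end up?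

We need energies now, and here is how we count them: energies are given in electronic energy at ωB97M-V/def2-TZVP//B3LYP-D3(BJ)/def2-SVP in the gas phase, unless something else is named, and a barrier is counted from the reactant at its lowest located minimum. In the calculation, going from the propanoyl member to the propyl member raises the barrier in electronic energy above the reactant at its lowest located minimum at ωB97M-V/def2-TZVP//B3LYP-D3(BJ)/def2-SVP in the gas phase by 6.1 kcal/mol, from 23.5 kcal/mol to 29.6 kcal/mol.

Now we look at the two transition states. The bond to ask about is O2-C9, the one bond that breaks as drawn. For that we need one convention: the bond orders are of Wiberg's kind, in the IAO basis, at B3LYP-D3(BJ)/def2-SVP. Setting the two members side by side, the share of its change in bond order that O2-C9 has made at the transition state of the propyl member, 56%, is smaller than that at the transition state of the propanoyl member, 63%. Where does each saddle point stand between ring and open chain? The transition state of the propanoyl member is late, and the transition state of the propyl member is central.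

Then we come to the end of the step, with `CCC(=O)[C:8]([CH:7]=[O:2])=[C:9](C)C` from the propanoyl ring and `CCC[C:8]([CH:7]=[O:2])=[C:9](C)C` from the propyl ring. In both, C7 is an aldehyde carbon double-bonded to O2, and C8 and C9 are joined by a double bond. Comparing the two opened products, the reaction energy in electronic energy between the reactant and the product, each at its lowest located minimum at ωB97M-V/def2-TZVP//B3LYP-D3(BJ)/def2-SVP in the gas phase for the propyl member, -18.5 kcal/mol, is lower than that for the propanoyl member, -12.9 kcal/mol.

And the barriers from the calculation that built the geometries? The barrier in electronic energy above the reactant at its lowest located minimum at B3LYP-D3(BJ)/def2-SVP in the gas phase for the propanoyl member, 19.7 kcal/mol, is lower than that for the propyl member, 25.9 kcal/mol.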